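What has to happen, bond by bond, in `Cc1ccc(C(=O)[N:2]=[S@@:1](C)[CH2:3][CH3:8])cc1>>[CH2:8]=[CH2:3].Cc1ccc(C(=O)[NH:2][S:1]C)cc1`?

Start with the bonds that have to be made and broken: H8-N2 forms, H8-C8 breaks and C3-S1 breaks. The step drawn here, read from left to right, is a syn elimination of a sulfilimine over five centres, the nitrogen taking the beta hydrogen, giving an alkene and a sulfenamide.

The one molecule on the left, `[CH3:8][CH2:3][S@:1](C)=[N:2]C(=O)c1ccc(C)cc1`, is the sulfilimine. Its sulfur, S1, holds the ethyl group through C3, the methylene end of that group. C8 is the methyl end of the ethyl group, and H8 is one of its three hydrogens. Sulfur and N2 are joined by a drawn double bond, and N2 carries a para-methylbenzoyl group, attached through the carbonyl carbon, and no hydrogen. A methyl group also stands on S1, and the drawing gives S1 a defined configuration.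

Now look at the right side, where there are two molecules. The smaller one, `[CH2:8]=[CH2:3]`, is ethene, built from C8 and C3, and C8-C3 rises to a double bond. C8 has lost H8 and has two hydrogens left, while C3 keeps its two. The other one, `C[S:1][NH:2]C(=O)c1ccc(C)cc1`, is the sulfenamide. Here the H8-N2 bond is new, and N2 is an amide nitrogen bearing that hydrogen. C3-S1 is gone, the ethyl group has left sulfur, and the drawing marks S1 with a plain atom symbol, free of any configuration. The sulfur-nitrogen bond, drawn double on the left, is drawn single on this side.

A single level serves throughout, B3LYP-D3(BJ)/def2-SVP in the gas phase, for geometries and harmonic frequencies too; a reaction energy here is the product side's energy less the reactant side's, taken between the separate, relaxed molecules of the two sides; throughout this class one molecule becomes two; each species counts as an ideal gas at 1 atm, 298.15 K. This step has an electronic reaction energy of 1.4 kcal/mol; in free energy it stands at -11.9 kcal/mol: a correction of -13.3 kcal/mol. The entropy term alone comes to -11.4 kcal/mol: two molecules move and turn freely where one did, and what was vibration is now free motion; the remaining -1.9 kcal/mol of the correction comes from zero-point energy and thermal enthalpy. Leaving the class aside and counting all 8,144 computed steps in which one molecule becomes two, none larger than 24 non-hydrogen atoms, the corrections have their median at -15.1 kcal/mol; -17.1 kcal/mol to -13.3 kcal/mol holds four in five; without a class to go by, the estimate is the electronic reaction energy less 15.1 kcal/mol, give or take 2.0 kcal/mol. The margin is too narrow for some kinds of splitting, though, which take off about 18 kcal/mol. Narrowed to this class (39 counted steps) the median correction is -14.2 kcal/mol and four in five fall between -15.4 kcal/mol and -13.5 kcal/mol; this step lies over that range. For a further step of the class: take 14.2 kcal/mol off its electronic reaction energy to obtain the one in free energy; margin 1.2 kcal/mol, as far as that range reaches from the median; what the margin covers is the correction's spread, not the error of a reaction energy. The coarser rule, worked on this step, gives -13.7 kcal/mol where the calculation has -11.9 kcal/mol: 1.8 kcal/mol apart, inside the coarser rule's margin of 2.0 kcal/mol. With the class's median instead, 1.4 kcal/mol less 14.2 kcal/mol makes -12.8 kcal/mol, 0.9 kcal/mol away from the computed -11.9 kcal/mol, inside the class's margin of 1.2 kcal/mol; of the two the class's rule lands nearer; since the class's margin is the longer side of the class's range, a step beyond the end nearer the median can still lie inside that margin.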